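When somebody quotes the barrier of a reaction step, which number do they mean, given that one saddle point can carry several?

Let us take one step and begin with the drawing: `COC(=O)C[C:5]#[N+:1][N-:7]/[C:3](C1CC1)=[N:6]/C>>COC(=O)C[c:5]1[n:6](C)[c:3](C2CC2)[n:7][n:1]1`. On the left, C5 carries a methylene group that leads on to a methyl ester, and C5 is triple-bonded to N1, which bears the positive formal charge. N1 is joined to N7, which bears the negative formal charge. N7 is bonded to C3. C3 carries a cyclopropyl group and a double bond to N6, and N6 carries a methyl group. Follow that chain from C5 through N1, N7 and C3 to N6, and you arrive at the two atoms that the step joins. The new bond is C5-N6, and the formal charges of the left side are gone on the right.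

As drawn, from left to right, this step is a ring closure of an N-imidoyl nitrile imine to a 4H-1,2,4-triazole.

Two questions are open now. How high is the saddle point on the way to that bond? And how far does its number move when the structures stay as they are and only the method for the energy is exchanged?

A barrier is a difference between two energies, so each figure has to say how it was counted. For what comes next, the setting, unless another is named: electronic energy, ωB97M-V/def2-TZVP//B3LYP-D3(BJ)/def2-SVP, the gas phase, with a barrier measured from the reactant at its lowest located minimum. For this step the calculation finds a barrier of 2.4 kcal/mol at ωB97M-V/def2-TZVP//B3LYP-D3(BJ)/def2-SVP in the gas phase, in electronic energy, above the reactant at its lowest located minimum.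

Now for the second question. Side by side, with the saddle point and the minima on both sides kept as optimised at B3LYP-D3(BJ)/def2-SVP, the barrier in electronic energy above the reactant at its lowest located minimum in the gas phase comes to 3.1 kcal/mol at B3LYP-D3(BJ)/def2-SVP, 2.5 kcal/mol at B3LYP-D3(BJ)/6-31G(d), 3.6 kcal/mol at B3LYP-D3(BJ)/def2-TZVP, 3.7 kcal/mol at ωB97X-D/def2-TZVP and 2.4 kcal/mol at ωB97M-V/def2-TZVP. Each of these values can then be held against the one from the method that supplied the geometries, and three of those comparisons follow. Take the smallest basis among them to begin with: with B3LYP-D3(BJ)/def2-SVP as the reference, B3LYP-D3(BJ)/6-31G(d)//B3LYP-D3(BJ)/def2-SVP moves the barrier, counted from the reactant at its lowest located minimum, by no more than 0.6 kcal/mol, in electronic energy in the gas phase: the two values count as about the same. Next, with B3LYP-D3(BJ)/def2-SVP as the reference, B3LYP-D3(BJ)/def2-TZVP//B3LYP-D3(BJ)/def2-SVP moves the barrier, counted from the reactant at its lowest located minimum, by no more than 0.5 kcal/mol, in electronic energy in the gas phase: the two values count as about the same. The third comparison concerns the other functional with a dispersion term in its name: with B3LYP-D3(BJ)/def2-SVP as the reference, ωB97X-D/def2-TZVP//B3LYP-D3(BJ)/def2-SVP moves the barrier, counted from the reactant at its lowest located minimum, by no more than 0.6 kcal/mol, in electronic energy in the gas phase: the two values count as about the same.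

That covers the saddle point. Where does the step lead? It leads to `COC(=O)Cc1nnc(C2CC2)n1C`, which has a five-membered ring. The step has a -60.2 kcal/mol reaction energy at B3LYP-D3(BJ)/def2-SVP in the gas phase, in electronic energy, between the minima at the two ends of the path. It also has a -67.9 kcal/mol reaction energy at ωB97M-V/def2-TZVP//B3LYP-D3(BJ)/def2-SVP in the gas phase, in electronic energy, between the minima at the two ends of the path.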